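`C[C@@H:7]1[CH:9]=[C:3](C(F)(F)F)[CH2:6][C:2]1=[O:1]>>C/[CH:7]=[CH:9]/[C:3](C(F)(F)F)=[CH2:6].[C-:2]#[O+:1]`

`C[C:3]1=[CH:9][C@H:7](C)[C:2](=[O:1])[CH2:6]1>>C[C:3](/[CH:9]=[CH:7]/C)=[CH2:6].[C-:2]#[O+:1]`

Each of the two reactions drawn here, read from left to right, is a cheletropic loss of carbon monoxide from a cyclic ketone to a diene.

The one group that changes between the two structures is the group on C3: a trifluoromethyl group in the trifluoromethyl member, a methyl group in the methyl member. Each reactant is a five-membered ring ketone, with the ring running C2, C7, C9, C3, C6 and back to C2. C2 is the carbonyl carbon, double-bonded to O1. C7 is a stereocentre bearing a hydrogen and a methyl group, so the methyl member carries two methyl groups, one on C7 and one on C3. C9 and C3 share the ring's carbon-carbon double bond, and C6 is a methylene between C3 and C2.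

In both reactions two bonds break, C7-C2 and C6-C2, and C2 leaves the ring with O1. In the remaining carbon chain, C7-C9 rises to a double bond, C3-C6 rises to a double bond, and C9-C3 drops to a single bond; in the leaving fragment, C2-O1 rises to a triple bond. The group on C3 stands next to C6, an atom that loses a bond, and two bonds from C2. The products are carbon monoxide, made of C2 and O1, and an open-chain diene running C6, C3, C9, C7, with the varied group on C3 and a methyl group on C7.

Gaps of 1.0 kcal/mol or less are left uncalled; for either member a barrier is the height above the reactant at its lowest located minimum; the kind of energy and the level stay the same throughout: electronic energy, at B3LYP-D3(BJ)/def2-SVP; each structure is the one optimised in the gas phase, with the solvent model added by a single-point calculation.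

For the trifluoromethyl member the barrier in the gas phase is 51.5 kcal/mol, for the methyl member it is 52.8 kcal/mol: the two lie 1.3 kcal/mol apart, and the trifluoromethyl member has the lower barrier.

The trifluoromethyl member comes to a barrier of 53.2 kcal/mol in a conductor-like polarizable continuum model of acetonitrile, the methyl member to one of 54.9 kcal/mol; between the two lies a gap of 1.7 kcal/mol, the trifluoromethyl member being the lower.

The change from the gas phase to the conductor-like model of acetonitrile moves the trifluoromethyl member's barrier by +1.7 kcal/mol and the methyl member's by +2.1 kcal/mol; the gap between the two, counted as the methyl member's barrier less the trifluoromethyl member's, changes from +1.3 kcal/mol to +1.7 kcal/mol, by 0.4 kcal/mol.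

Across 320 counted pairs of 264 reactions in this class, barriers move by 2.0 kcal/mol in the median, gaps by 0.3 kcal/mol, each taken without its sign; in eight of ten pairs the gap moves by 0.6 kcal/mol at most; 131 of the pairs have a gap that is called in the gas phase: in the conductor-like model of acetonitrile the order is kept in 116 of these, turned round in none and too close to call in 15; this pair is one of those counted.

When a further pair of the class is taken up, what the gap is in the gas phase serves as the estimate in the conductor-like model of acetonitrile, and eight of ten stay within 0.6 kcal/mol of that; the barriers themselves move at least twice as far: 2.0 kcal/mol in the median against 0.3 kcal/mol; none of these numbers says how accurate the continuum model is.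

Worked on this pair: a move of 0.4 kcal/mol, within the allowance of 0.6 kcal/mol; the pair's order holds: the trifluoromethyl member has the lower barrier in the gas phase and in the conductor-like model of acetonitrile.

How often such an estimate holds was counted on some computed cases of the class; for further cases it may hold less often.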